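Student: In `CO[C:3](=[CH2:1])[N-:6][N+:7]#[C:8]c1ccc(F)cc1>>CO[C:3]1=[N:6][N:7]=[C:8](c2ccc(F)cc2)[CH2:1]1`, which bonds have to change, and how high is the barrier for this step at the different levels of theory?

Tutor: Start with the bonds, reading the labels across the arrow. One new bond has to be made, C8-C1, and it closes the ring. As drawn, no bond breaks outright. Around the new bond, C3-C1 drops to a single bond and N6-C3 rises to a double bond. C8-N7 is drawn triple on the left and double on the right. The negative charge on N6 and the positive charge on N7 of the left-hand structure are gone on the right. The methoxy group stays on C3 and the fluorophenyl group stays on C8, and the product holds a five-membered ring of C1, C3, N6, N7 and C8.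

As drawn, from left to right, this step is a 1,5-electrocyclisation of an N-vinyl nitrile imine.

The saddle point and the minima on both sides were optimised at B3LYP-D3(BJ)/def2-SVP, and each other level here is a single point on those structures. Two questions are now open. How high is the barrier at the geometry's own level? And what do the other levels give for the same structures?

Unless something else is named, barriers are counted from the reactant at its lowest located minimum and given in electronic energy, in the gas phase, at B3LYP-D3(BJ)/def2-SVP. For this step the calculation has a barrier of 14.6 kcal/mol in electronic energy above the reactant at its lowest located minimum at B3LYP-D3(BJ)/def2-SVP in the gas phase. The next single point on these structures yields a barrier of 16.5 kcal/mol in electronic energy above the reactant at its lowest located minimum at B3LYP/def2-SVP//B3LYP-D3(BJ)/def2-SVP in the gas phase. Changing both functional and basis set brings a barrier of 13.7 kcal/mol in electronic energy above the reactant at its lowest located minimum at ωB97X-D/def2-TZVP//B3LYP-D3(BJ)/def2-SVP in the gas phase. The remaining single point comes to a barrier of 11.5 kcal/mol in electronic energy above the reactant at its lowest located minimum at ωB97M-V/def2-TZVP//B3LYP-D3(BJ)/def2-SVP in the gas phase.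

What about the other end of the path, the product? The geometry's own level has a reaction energy that comes to -44.5 kcal/mol in electronic energy between the reactant and the product, each at its lowest located minimum at B3LYP-D3(BJ)/def2-SVP in the gas phase. In the same order as before, the next entry is a reaction energy that comes to -42.5 kcal/mol in electronic energy between the reactant and the product, each at its lowest located minimum at B3LYP/def2-SVP//B3LYP-D3(BJ)/def2-SVP in the gas phase. Then comes a reaction energy that comes to -52.8 kcal/mol in electronic energy between the reactant and the product, each at its lowest located minimum at ωB97X-D/def2-TZVP//B3LYP-D3(BJ)/def2-SVP in the gas phase. The closing entry is a reaction energy that comes to -56.0 kcal/mol in electronic energy between the reactant and the product, each at its lowest located minimum at ωB97M-V/def2-TZVP//B3LYP-D3(BJ)/def2-SVP in the gas phase.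

Now set the barriers against the geometry's own level, one at a time. For the dispersion term, at B3LYP-D3(BJ)/def2-SVP, in electronic energy, the D3(BJ) dispersion term lowers the barrier, counted from the reactant at its lowest located minimum, by 1.9 kcal/mol. Next, going from B3LYP-D3(BJ)/def2-SVP to ωB97X-D/def2-TZVP//B3LYP-D3(BJ)/def2-SVP, in electronic energy in the gas phase, moves the barrier, counted from the reactant at its lowest located minimum, by 0.9 kcal/mol: the two values count as about the same. And finally, going from B3LYP-D3(BJ)/def2-SVP to ωB97M-V/def2-TZVP//B3LYP-D3(BJ)/def2-SVP, in electronic energy in the gas phase, lowers the barrier, counted from the reactant at its lowest located minimum, by 3.1 kcal/mol.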